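`C[S@@:4](=[O:5])[C@:7](C)(c1ccccc1)[CH3:8]`

H8-O5 forms, H8-C8 breaks and C7-S4 breaks in the reaction as drawn: `C[S@@:4](=[O:5])[C@:7](C)(c1ccccc1)[CH3:8]>>C[S:4][OH:5].C[C:7](c1ccccc1)=[CH2:8]`. As drawn, from left to right, this step is a sulfoxide syn elimination.

The reactant is the single molecule `C[S@@](=O)C(C)(C)c1ccccc1`, and no atom in it is drawn with a formal charge. Its sulfur, S4, is drawn with a defined configuration and carries three groups: a methyl group, O5 through a double bond, and C7. C7 bears no hydrogen. Its four neighbours are S4, a phenyl ring, a methyl group and C8. The plain structure draws the two methyl groups on C7 alike, and the labels pick out one of them as C8, with H8 as one of its three hydrogens. The reacting atoms lie along one connected chain, from O5 through S4 and C7 to C8, with H8 attached at the C8 end. Among the bonds named, one forms and two break.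

H8-C8 breaks and H8-O5 forms. O5 now bears a hydrogen in the product `C[S:4][OH:5]`, where S4 carries the methyl group and is drawn with a single bond to O5. With only two groups drawn on it, S4 has no defined configuration in this product. C7-S4 breaks, and C8-C7 rises to a double bond. This new double bond defines the other product, `[CH2:8]=[C:7](C)c1ccccc1`, in which C8 is a methylene end and C7 bears the phenyl ring and the remaining methyl group. No bond of the phenyl ring stands among those that change.

B3LYP-D3(BJ)/def2-SVP, gas phase, for energies, geometries and harmonic frequencies alike; in this class one molecule passes through the saddle point, and both barriers count from the reactant at its lowest located minimum. Added here is the change in zero-point energy, the energy that a molecule's vibrations keep even at absolute zero. This reaction's barrier: 19.6 kcal/mol in electronic energy, 16.0 kcal/mol with zero-point energy; the correction is -3.6 kcal/mol. 66 reactions counted for the class: a median correction of -4.0 kcal/mol, four in five between -4.3 kcal/mol and -3.6 kcal/mol. A margin of 0.4 kcal/mol around the electronic barrier less 4.0 kcal/mol took in at least four in five of these reactions: keep it for a further reaction. What the median correction gives here, 15.6 kcal/mol, misses the computed 16.0 kcal/mol by 0.4 kcal/mol: inside the margin. This step's electronic barrier is better taken from ωB97M-V/def2-TZVP, which on the same geometries gives 34.3 kcal/mol.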